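In `CC(C)C[C:8](=[CH2:3])[CH2:1][Se@:4](C)=[O:7]>>CC(C)C[C:8]([CH2:3][O:7][Se:4]C)=[CH2:1]` the bond C3-O7 has to be made and the bond C1-Se4 has to be broken. The step drawn here, read from left to right, is a [2,3]-sigmatropic rearrangement of an allylic sulfoxide or selenoxide (the Mislow-Evans type).

What does the reactant carry at its reacting atoms? Se4 bears three groups as drawn: a methyl group, the oxygen O7 on a double bond, and the methylene carbon C1. The selenium is drawn as a stereocentre. C1 is joined to C8, and C8 is the inner carbon of a terminal alkene whose methylene end is C3. C8 also bears an isobutyl group, joined through the methylene carbon of that chain.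

Which groups stay as they are? The isobutyl group on C8 and the methyl group on Se4 stand unchanged on both sides of the arrow. Neither of them holds a bond that is made or broken.

Which bonds change their order? There are three of them. C3-C8 drops to a single bond, C8-C1 rises to a double bond, and Se4-O7 drops to a single bond.

What is new in the product? The three-carbon unit C1, C8, C3 was held to selenium through C1, and it is now held to oxygen through C3. O7 bridges C3 and Se4, and Se4 bears just O7 and its methyl group. C1 is the new methylene end of the alkene, and no stereocentre is drawn in this molecule.

How are the reacting atoms linked at the saddle point? C1, Se4, O7, C3 and C8 form a ring of five atoms there.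

Barriers from the reactant at its lowest located minimum, in electronic energy, in the gas phase, on geometries optimised at B3LYP-D3(BJ)/def2-SVP.

+0.5 kcal/mol: by so much this step's barrier moves from B3LYP/def2-SVP, 10.9 kcal/mol, to B3LYP-D3(BJ)/def2-SVP, 11.4 kcal/mol.

Of its class 63 steps are computed alike: for them that move has a median of -0.8 kcal/mol, and eight of ten lie between -1.4 kcal/mol and 0.0 kcal/mol: this step lies over the upper end of that span.

For a next step of this class computed alike: add the class's median to the barrier at B3LYP/def2-SVP and allow for 0.8 kcal/mol: in eight of ten or more of these steps the sum lay that near the barrier at B3LYP-D3(BJ)/def2-SVP.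

This step's own sum, 10.1 kcal/mol, misses its barrier at B3LYP-D3(BJ)/def2-SVP by 1.3 kcal/mol: more than the allowance; without the median added the miss is 0.5 kcal/mol; this step is one of the 63 steps counted.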